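What has to be known at the start is what stays the same. Both reactions close one chain to a ring in one step, drawn here for the 4-cyanophenyl member: `C/[CH:6]=[CH:4]/[CH-:8][N+:1](c1ccc(C#N)cc1)=[CH2:5]>>C[C@H:6]1[CH2:5][N:1](c2ccc(C#N)cc2)[CH:8]=[CH:4]1`. C5 is the methylene end, C6 carries the methyl group, and N1, C8 and C4 run between them. As drawn, C5-C6 is the new bond. N1-C5 drops to a single bond, C4-C6 drops to a single bond, and C8-C4 gains double-bond character. All of this is shared.

One thing differs: the group on N1. The cyclopentyl member starts from `[CH2:5]=[N+:1]([CH-:8]/[CH:4]=[CH:6]/C)C1CCCC1`, with that ring in place of the 4-cyanophenyl group. N1 is no end of the new bond. It stands next to C5, which is.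

A sceptic wants several things settled here. What does the swap do to the barrier? Does it alter how far C5-C6 has come at the saddle point, or the charges at the ends of that bond? And where does the step end?

Energies need a stated footing before any of them means anything. The setting, unless another is named: electronic energy, ωB97M-V/def2-TZVP//B3LYP-D3(BJ)/def2-SVP, the gas phase, with a barrier measured from the reactant at its lowest located minimum.

Now the barrier. In the calculation, from the 4-cyanophenyl member to the cyclopentyl member the barrier in electronic energy above the reactant at its lowest located minimum at ωB97M-V/def2-TZVP//B3LYP-D3(BJ)/def2-SVP in the gas phase goes up by 1.8 kcal/mol, from 7.2 kcal/mol to 9.0 kcal/mol.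

That figure alone says nothing of how each saddle point is built, and each has to be inspected. Charges are IAO charges and bond orders are Wiberg bond orders in the IAO basis, at B3LYP-D3(BJ)/def2-SVP. Where on the path does each saddle point stand? The transition state is early in both members.

The group stands next to C5. The bond to ask about is C5-C6. How far has it come, and what do its two end atoms carry? The two members are about the same in the share of its change in bond order that C5-C6 has made, the charge on C5 and the charge on C6, all at the transition state.

Where does the step end? For the computed end points, the reaction energy in electronic energy between the reactant and the product, each at its lowest located minimum at ωB97M-V/def2-TZVP//B3LYP-D3(BJ)/def2-SVP in the gas phase for the cyclopentyl member, -44.0 kcal/mol, is higher than that for the 4-cyanophenyl member, -51.9 kcal/mol.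

One doubt remains: does the comparison of barriers hang on the method? Computed once more, the barrier in electronic energy above the reactant at its lowest located minimum at B3LYP-D3(BJ)/def2-SVP in the gas phase for the cyclopentyl member, 11.0 kcal/mol, is higher than that for the 4-cyanophenyl member, 8.4 kcal/mol.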